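A: Here are the drawn structures: `C(N1CCN(c2cc(Nc3cc([nH]n3)C3CC3)nc(n2)C)CC1)(CC[C:1]#[CH:5])=O.C1CCCCC1[N:6]=[N+:4]=[N-:2]>>C1CN(C(CC[c:1]2[n:2][n:4][n:6](C3CCCCC3)[cH:5]2)=O)CCN1c1nc(C)nc(Nc2n[nH]c(c2)C2CC2)c1`.

B: What stands on the two carbons of the triple bond?

A: C5 carries the hydrogen. C1 carries a chain of two methylene groups that runs to the amide carbonyl.

B: And the azide?

A: N6 bears the cyclohexyl ring, N4 is the central nitrogen and N2 is the terminal one.

B: Which bonds form?

A: Two of them, C5-N6 and C1-N2. The product holds a five-membered ring with three nitrogens in it. In kind, the step is a cycloaddition of an azide to a terminal alkyne that gives the 1,4-triazole.

B: What could be forecast from that alone?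

A: The forecaster was shown the structures, the bonds that change, the method and the questions, but no number. It reasoned that the amide carbonyl stood too distant from C1 to activate the triple bond by conjugation. It judged that the plain secondary alkyl group left the azide unactivated too.

B: What would that mean for the barrier?

A: The forecaster concluded that the barrier would be mostly the cost of bending both partners out of their linear shapes. It thought that the large exothermicity would do little to lower it.

B: Were the two new bonds expected to match?

A: The forecaster argued that N6 carried the largest coefficient in the relevant azide orbital. It expected the contact of N6 with the terminal carbon C5 to be the tighter one at the saddle point. It reasoned that the internal carbon C1 carried the alkyl chain, so N2 should stay farther from it.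

B: Then to the calculation. What kind is it?

A: Geometries and energies rest on a neural network potential, OrbMol v2. The potential imitates ωB97M-V/def2-TZVPD. Geometries and energies both include a correction from a small network trained on similar steps at the potential's target DFT level. Throughout, the measure is gas-phase electronic energy, from the complex of both partners.

B: How large is the barrier?

A: The calculation returns a 24.7 kcal/mol barrier. The blind forecast of 24.0 kcal/mol for the barrier came out 0.7 kcal/mol too low. Just one starting arrangement and conformer of the partners was followed.

B: And the energy of the whole step?

A: This step carries an energy change of -69.2 kcal/mol between the path's two minima.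

B: Now the bonds among the reacting atoms. What do they look like at the transition state?

A: GFN2-xTB provided charges and Wiberg bond orders. The computed structure shows C5-C1 with a bond order of 2.56 at the transition state, N6-N4 with a bond order of 1.49 and N4-N2 with a bond order of 2.03.

B: And the contact at C5?

A: The saddle point shows C5-N6 with a bond order of 0.25. It has C5-N6 at 2.15 Å at the saddle. The forecast of 2.05 Å for C5-N6 proved 0.10 Å too short.

B: What about the contact at C1?

A: The same structure gives C1-N2 with a bond order of 0.29. C1-N2 at the saddle, 2.09 Å, is shorter than C5-N6, 2.15 Å. The blind guess of 2.24 Å for C1-N2 at the saddle point came out 0.15 Å too long.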